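Look at what is drawn before you think about energies. Here is the 4-pyridyl member as a reaction: `O=[N+]([O-])/[CH:5]=[CH:8]/[CH:9]=[CH2:4].c1cc(C[CH:1]=[O:3])ccn1>>O=[N+]([O-])[C@@H:5]1[CH:8]=[CH:9][CH2:4][C@H:1](Cc2ccncc2)[O:3]1`. On the left stands a chain of four carbons, with the nitro group on C5 and a methylene end at C4. Beside it stands an aldehyde, with C1 and O3 as its reacting atoms. What has to happen? C4-C1 forms and C5-O3 forms, C1-O3, C4-C9 and C5-C8 drop to single bonds, and C9-C8 rises to a double bond. The product carries a ring of six atoms.

Now the one change. The other member carries this aldehyde: `CN(C)C(=O)C[CH:1]=[O:3]`. Where does the difference sit? In both aldehydes a methylene stands next to C1, and that methylene bears the varied group: a pyridine ring in the 4-pyridyl member, an amide carbonyl bound through its carbon in the dimethylcarbamoyl member. The varied group stands on no reacting atom, and the nitro partner is the same in both.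

What would you guess from these structures alone? The forecaster reasoned that the barrier would depend on how electron-rich the aldehyde is. The forecaster assumed that any pull on the carbonyl group would raise the barrier. The saturated carbon would let only a weak inductive pull from the pyridine ring reach C1 and O3. The forecaster judged that the amide carbonyl would be a stronger acceptor at the same distance. The forecaster thought that the second dipole of that carbonyl would add electrostatic cost. The forecaster expected the 4-pyridyl member to have the lower barrier by a definite gap.

Energies are given in electronic energy at ωB97M-V/def2-TZVP//B3LYP-D3(BJ)/def2-SVP in the gas phase and a barrier is counted from the separated molecules, unless something else is named. The blind forecast that the 4-pyridyl member would have the lower barrier does not hold: the barrier in electronic energy above the separated molecules at ωB97M-V/def2-TZVP//B3LYP-D3(BJ)/def2-SVP in the gas phase for the dimethylcarbamoyl member, 23.3 kcal/mol, is lower than that for the 4-pyridyl member, 25.4 kcal/mol. On the size of the gap, the blind forecast of 1.5 kcal/mol for the gap by which the 4-pyridyl member would lie below the other, both barriers taken in electronic energy above the separated molecules at ωB97M-V/def2-TZVP//B3LYP-D3(BJ)/def2-SVP in the gas phase, came out 3.6 kcal/mol too large. In the calculation, the barrier in electronic energy above the separated molecules at ωB97M-V/def2-TZVP//B3LYP-D3(BJ)/def2-SVP in the gas phase of the 4-pyridyl member lies 2.1 kcal/mol above that of the dimethylcarbamoyl member.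

Now open up each transition state. By bond order is meant the Wiberg bond order in the IAO basis, by charge the IAO charge, at B3LYP-D3(BJ)/def2-SVP. The varied group hangs one carbon away from C1. The bond to take up next is C4-C1, then C5-O3. What do you find for these two bonds and their four atoms? The two members are about the same in the C4-C1 distance, the C5-O3 distance, the charge on C4, the charge on C5, the charge on C1 and the charge on O3, all at the transition state.

Within each member, how do the two new bonds stand against each other? C4-C1 is further along than C5-O3 at the transition state of the 4-pyridyl member. Likewise, C4-C1 is further along than C5-O3 at the transition state of the dimethylcarbamoyl member. Where on the path does the saddle point lie? The transition state is central in both members.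

Where does the step end? The reaction energy in electronic energy between the separate, relaxed molecules of the two sides at ωB97M-V/def2-TZVP//B3LYP-D3(BJ)/def2-SVP in the gas phase for the dimethylcarbamoyl member, -31.6 kcal/mol, is lower than that for the 4-pyridyl member, -30.4 kcal/mol.

And what about the method that made the geometries? The barrier in electronic energy above the separated molecules at B3LYP-D3(BJ)/def2-SVP in the gas phase for the dimethylcarbamoyl member, 16.3 kcal/mol, is lower than that for the 4-pyridyl member, 19.0 kcal/mol.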